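`C=[C:1]=[C:7](C)[CH2:4][C:9](C)=O`

Four carbons make up the ring of reacting atoms at the saddle point: C1, C7, C4 and C9. In the starting material `C=[C:1]=[C:7](C)[CH2:4][C:9](C)=O` three of them already sit in a row. C1 is the middle carbon of the allene, C7 is the allene carbon that carries the methyl group, and C4 is the methylene carbon attached to C7. C9, the carbonyl carbon of the acetyl group, hangs on C4.

The product `C=[C:1]([C:9](C)=O)[C:7](C)=[CH2:4]` has the acetyl group on C1. Reading one structure against the other gives the bookkeeping. C9-C1 forms. C9-C4 breaks. C7-C4 rises to a double bond, and C1-C7 drops to a single bond. The acetyl group moves as a whole from one end of the three-carbon unit to the other end, and an allenyl ketone turns into a diene that bears the ketone on one of its inner carbons.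

A synthetic chemist who meets such a step asks two plain things. How high is the barrier for moving an acetyl group through this ring? And how does the number depend on the level at which the energy is taken?

The saddle point and the minima on both sides were optimised at B3LYP-D3(BJ)/def2-SVP; every other level is a single point on those structures. One convention has to be fixed ahead of the energies: what follows is electronic energy at B3LYP-D3(BJ)/def2-SVP in the gas phase wherever nothing else is named, with each barrier counted from the minimum at the reactant end of the path.

For the step at the geometry's own level the calculation finds a barrier of 59.0 kcal/mol in electronic energy above the minimum at the reactant end of the path at B3LYP-D3(BJ)/def2-SVP in the gas phase. The two end points are separated by a reaction energy of -11.2 kcal/mol in electronic energy between the minima at the two ends of the path at B3LYP-D3(BJ)/def2-SVP in the gas phase.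

Next comes the same method with its dispersion term left out, where the step has a barrier of 60.6 kcal/mol in electronic energy above the minimum at the reactant end of the path at B3LYP/def2-SVP//B3LYP-D3(BJ)/def2-SVP in the gas phase. As for the term itself, at B3LYP-D3(BJ)/def2-SVP, in electronic energy, the D3(BJ) dispersion term lowers the barrier, counted from the minimum at the reactant end of the path, by 1.6 kcal/mol. The energy of reaction here is a reaction energy of -10.2 kcal/mol in electronic energy between the minima at the two ends of the path at B3LYP/def2-SVP//B3LYP-D3(BJ)/def2-SVP in the gas phase.

The remaining level has another name and another basis set. Computed there, the acetyl shift shows a barrier of 61.8 kcal/mol in electronic energy above the minimum at the reactant end of the path at ωB97M-V/def2-TZVP//B3LYP-D3(BJ)/def2-SVP in the gas phase, and the end points give a reaction energy of -10.6 kcal/mol in electronic energy between the minima at the two ends of the path at ωB97M-V/def2-TZVP//B3LYP-D3(BJ)/def2-SVP in the gas phase. Set against the geometry's own level, in electronic energy in the gas phase, the change from B3LYP-D3(BJ)/def2-SVP to ωB97M-V/def2-TZVP//B3LYP-D3(BJ)/def2-SVP raises the barrier, counted from the minimum at the reactant end of the path, by 2.9 kcal/mol.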